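As drawn in `C[CH:3]([C:6]#N)[C-:7]=[NH2+:2]>>C/[CH:3]=[C:7](/[C:6]#N)[NH2:2]`, C3 carries a methyl group, one hydrogen and a cyano group attached through C6, and its neighbour C7 carries the formal negative charge and a double bond to N2, a nitrogen with two hydrogens and the formal positive charge. The steps classed with this one are steps that start from one molecule, taken from a public data set and computed anew; they share one pattern of bonds with it: a carbon-carbon bond forms, a carbon-carbon bond breaks, a carbon-carbon single bond becomes a double bond and a carbon-nitrogen double bond becomes a single bond. For the class it counts which bonds change and which of them share an atom, nothing else in the molecule; no member has more than 10 non-hydrogen atoms. The reactant is a single open-chain molecule of four carbons and two nitrogens, neutral overall, with its two formal charges on adjacent atoms. C7 bears no hydrogen and has only two neighbours, C3 and N2. The step takes the cyano carbon C6 from one carbon to the other: the new bond C7-C6 forms and C3-C6 breaks, in the same step. C7-N2 drops to a single bond, and C7-C3 rises to a double bond. At the saddle point C3, C6 and C7 form a ring of three atoms, and N2 lies outside it. In the product C7 bears an amino group and the cyano group, C3 bears the methyl group and one hydrogen, and the formal charges are gone; the drawing places the amino and methyl groups on the same side of the new double bond. Counted from the minimum at the reactant end of the path: electronic energies, gas phase, geometries from B3LYP-D3(BJ)/def2-SVP throughout. Between B3LYP-D3(BJ)/def2-SVP and ωB97M-V/def2-TZVP this step's barrier moves by +5.9 kcal/mol: from 31.9 kcal/mol to 37.8 kcal/mol. Its class, 137 steps computed alike, has a median of +3.5 kcal/mol for that change, with eight of ten from +1.8 kcal/mol to +5.4 kcal/mol: this step lies over the upper end of that span. With the median of the class added, the barrier at B3LYP-D3(BJ)/def2-SVP met the one at ωB97M-V/def2-TZVP within 1.9 kcal/mol in eight of ten or more of the counted steps; the same sum and allowance serve for a next step computed alike. With nothing added this step's barriers at B3LYP-D3(BJ)/def2-SVP and at ωB97M-V/def2-TZVP lie 5.9 kcal/mol apart; with the median added the sum reads 35.4 kcal/mol and misses by 2.4 kcal/mol: outside the allowance. The 137 steps counted include this step.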